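Reading `CCC[C:1](=[O:5])/[CH:3]=[C:2](/C)[O:4][SiH:8](C)C>>CCC/[C:1]([O:5][SiH:8](C)C)=[CH:3]/[C:2](C)=[O:4]` from the left, a propyl group and the carbonyl oxygen O5 sit on C1, while a methyl group and the ether oxygen O4 sit on C2. As drawn, from left to right, this step is a 1,5-shift of a silyl group between the two oxygens of a silyl enol ether of a 1,3-dicarbonyl compound.

C3 stands between C1 and C2, bears one hydrogen and is joined to C2 by the drawn double bond, with C1 and O4 on the same side of it. On the left, then, C1 is a ketone carbon, and C3 and C2 make up the enol part. O4 carries the silyl group, whose silicon, Si8, bears one hydrogen and two methyl groups. The two ends of the chain differ, with propyl at one end and methyl at the other, so the structures on the two sides are different compounds of one formula.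

One bond forms, O5-Si8, and one breaks, O4-Si8. Si8 keeps its hydrogen and both methyl groups as it passes from one oxygen to the other. Four further bonds change as drawn: C1-C3 rises to a double bond, C2-O4 rises to a double bond, O5-C1 drops to a single bond, and C3-C2 drops to a single bond. The propyl group, the methyl group on C2 and the hydrogen on C3 stay in place. The product is a methyl ketone at C2, and C1 now bears the propyl group and the silylated oxygen O5, with C2 and O5 on the same side of the new C1-C3 double bond.

Geometries from B3LYP-D3(BJ)/def2-SVP; on them electronic energies in the gas phase, barriers from the reactant at its lowest located minimum. At B3LYP-D3(BJ)/def2-SVP this step's barrier is 7.0 kcal/mol, at B3LYP-D3(BJ)/def2-TZVP 7.8 kcal/mol: a move by +0.8 kcal/mol. In its class, 49 steps computed alike, the same change comes to +0.8 kcal/mol in the median and to between +0.2 kcal/mol and +1.5 kcal/mol in eight of ten: this step lies inside that span. What to allow for on a next step of this class computed alike: 0.7 kcal/mol around the barrier at B3LYP-D3(BJ)/def2-SVP with the class's median added, as in eight of ten or more of these steps. Held against this step: the sum, 7.8 kcal/mol, lies 0.0 kcal/mol from the barrier at B3LYP-D3(BJ)/def2-TZVP, 7.8 kcal/mol: inside the allowance.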